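`Clc1ccc([C:4]#[N+:5][S-:6])cc1.Br[C:9]#[CH:1]`

Bonds C4-C1 and S6-C9 have to be made in `Clc1ccc([C:4]#[N+:5][S-:6])cc1.Br[C:9]#[CH:1]>>Clc1ccc(-[c:4]2[n:5][s:6][c:9](Br)[cH:1]2)cc1`, and no link between two atoms has to be broken outright. The step drawn here, read from left to right, is a 1,3-dipolar cycloaddition of a nitrile sulfide to an alkyne. On the left stands the nitrile sulfide, whose benzene ring carries chlorine at the para position and is attached to C4. C4 is triple-bonded to N5, which holds the formal positive charge, and N5 is singly bonded to S6, which holds the formal negative charge. The other molecule is bromoacetylene, a two-carbon alkyne: C9 carries the bromine and C1 the hydrogen, with a triple bond between them. The product is one neutral molecule, an isothiazole, whose five-membered ring runs C4, N5, S6, C9, C1 and back to C4. The new bond C4-C1 joins the carbon bearing the chlorophenyl group to the carbon bearing hydrogen, and the new bond S6-C9 joins the sulfur to the carbon bearing bromine. C4-N5 and C1-C9, triple bonds on the left, are ring bonds on the right. The formal charges on N5 and S6 are absent from the product as drawn. Each reaction energy is taken between the separate, relaxed molecules of the two sides; the comparison is of electronic energies in the gas phase; the geometries come from B3LYP-D3(BJ)/def2-SVP and stay the same at both levels. For this step the calculation gives a reaction energy of -84.1 kcal/mol at M06-2X/def2-TZVP and of -91.1 kcal/mol at ωB97M-V/def2-TZVP; the shift is -7.0 kcal/mol. For this class (396 counted steps), the shift has its median at -6.8 kcal/mol; -7.8 kcal/mol to -5.9 kcal/mol holds eight of ten; among those counted, this step lies inside that span. As to a further step of the class, its reaction energy at M06-2X/def2-TZVP less 6.8 kcal/mol stands for the one at ωB97M-V/def2-TZVP, allowing 1.0 kcal/mol (how far that span reaches from its median); the margin tells how well the one level can stand in for the other in this class, not how accurate either is. Worked on this step, -84.1 kcal/mol less 6.8 kcal/mol makes -90.9 kcal/mol; at ωB97M-V/def2-TZVP the calculation gives -91.1 kcal/mol, 0.2 kcal/mol away, inside the margin.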